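Both paths begin from the same four-membered lactam, `C=[C:2]1[C:4](=O)[NH:9][CH:8]1C`, and both take its ring apart across the same two bonds. C8-C2 breaks and N9-C4 breaks. One fragment is the ketene-type piece `C=[C:2]=[C:4]=O`, built on C2 and C4. The other is an imine built on C8 and N9. The fork lies in that imine alone. Path 1 delivers `[H]/[N:9]=[CH:8]/C`, path 2 delivers `[H]/[N:9]=[CH:8]\C`, and the two differ only in the arrangement of the hydrogen on N9 and the methyl group on C8 about the new double bond. In both paths the reacting atoms form a ring of four atoms at the transition state.

With identical bonds at stake, what is open? How far has each of the two breaking bonds come at each saddle point? Where does the charge sit on the ring atoms? How high is each barrier, and how large is the gap between them?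

A word on terms comes before the bonds: by bond order is meant the Wiberg bond order in the IAO basis, by charge the IAO charge, at B3LYP-D3(BJ)/def2-SVP. For path 1 the calculation finds that C8-C2 stands at 66% of its change in bond order at the transition state of path 1, and N9-C4 stands at 69% of its change in bond order. Read as a pair, at the transition state of path 1, N9-C4 and C8-C2 are about equally far along. As for where this saddle point lies along the way, the transition state of path 1 is late.

Path 2 cuts the same ring. Here C8-C2 stands at 74% of its change in bond order at the transition state of path 2, while N9-C4 stands at 40% of its change in bond order. In the computed structure, at the transition state of path 2, N9-C4 is less advanced than C8-C2. On its place along the way, the transition state of path 2 is central.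

Now the energies, and their convention: the level is ωB97M-V/def2-TZVP//B3LYP-D3(BJ)/def2-SVP in the gas phase and the energies are given in electronic energy, unless something else is named; a barrier is counted from the minimum at the reactant end of the path. From the common starting lactam, the barrier in electronic energy above the minimum at the reactant end of the path at ωB97M-V/def2-TZVP//B3LYP-D3(BJ)/def2-SVP in the gas phase on path 1, 75.5 kcal/mol, and that on path 2, 74.8 kcal/mol, are about the same. For the gap itself, the barrier in electronic energy above the minimum at the reactant end of the path at ωB97M-V/def2-TZVP//B3LYP-D3(BJ)/def2-SVP in the gas phase of path 2 and that of path 1 lie 0.7 kcal/mol apart, which counts as about the same. On the verdict, path 2 and path 1 lie too close to name a winner. What about the far end of each path, where the two imines part from the same ketene-type fragment? There the reaction energy in electronic energy between the minima at the two ends of the path at ωB97M-V/def2-TZVP//B3LYP-D3(BJ)/def2-SVP in the gas phase on path 1, 50.7 kcal/mol, and that on path 2, 51.0 kcal/mol, are about the same.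

What then sets the two saddle points apart? Take the bond between nitrogen and the carbonyl carbon: the share of its change in bond order that N9-C4 has made at the transition state of path 1, 69%, is larger than that at the transition state of path 2, 40%. For the bond between the two ring carbons, the share of its change in bond order that C8-C2 has made at the transition state of path 2, 74%, is larger than that at the transition state of path 1, 66%.

The charges are the next thing to look at. For two of the four ring atoms, the two paths are about the same in the charge on C4 and the charge on C8, all at the transition state. The other two atoms are N9 and C2, one in each fragment. At nitrogen, the charge on N9 at the transition state of path 1, -0.48 e, is more negative than that at the transition state of path 2, -0.34 e. At carbon, the charge on C2 at the transition state of path 1, -0.20 e, is more positive than that at the transition state of path 2, -0.28 e.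

One more view of the barriers is at hand, at the level of the geometries themselves. Path 1 has a 74.1 kcal/mol barrier in electronic energy above the minimum at the reactant end of the path at B3LYP-D3(BJ)/def2-SVP in the gas phase on path 1. Path 2 has a 71.2 kcal/mol barrier in electronic energy above the minimum at the reactant end of the path at B3LYP-D3(BJ)/def2-SVP in the gas phase on path 2.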